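Student: Which bonds have to be made and broken in `F[C:11]1=[CH:12][CH2:8][CH2:13][CH:7]=[CH:5]1.N#C/[CH:4]=[CH:3]/C#N>>F[c:11]1[cH:12][cH:8][cH:13][cH:7][cH:5]1.N#C[CH2:4][CH2:3]C#N`?

Tutor: Two bonds have to be made, H8-C4 and H13-C3, and two have to be broken, H8-C8 and C13-H13. As drawn, from left to right, this step is a transfer of two hydrogens from a dihydroarene to an alkene, drawn as one step. On the left stands `F[C:11]1=[CH:12][CH2:8][CH2:13][CH:7]=[CH:5]1`, a six-membered carbon ring with a fluorine on C11 and two carbon-carbon double bonds, one between C11 and C12, the other between C7 and C5. The two remaining ring atoms, C8 and C13, are methylene carbons bonded to each other. Beside it stands `N#C/[CH:4]=[CH:3]/C#N`, fumaronitrile, an alkene whose carbons C4 and C3 each carry one hydrogen and one cyano group, with the two cyano groups trans across the double bond. On the right stand `F[c:11]1[cH:12][cH:8][cH:13][cH:7][cH:5]1`, fluorobenzene, and `N#C[CH2:4][CH2:3]C#N`, succinonitrile, an open chain with a cyano group at each end. Each of C8 and C13 ends with one hydrogen, and each of C4 and C3 with two. C4-C3 drops to a single bond. In the new benzene ring, C8-C13, C8-C12, C13-C7 and C5-C11 gain double-bond character, while the double bonds C7-C5 and C11-C12 become ring bonds of that benzene ring.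

In this class two molecules become two others; geometries, harmonic frequencies and energies are all computed at B3LYP-D3(BJ)/def2-SVP in the gas phase; both reaction energies are taken between the separate, relaxed molecules of the two sides, the reactant side's energy being taken off the product side's. The electronic reaction energy of this step, -38.5 kcal/mol, becomes -37.1 kcal/mol with zero-point energy: the correction amounts to +1.4 kcal/mol. The correction is a change in zero-point energy, the energy that every vibration keeps even at absolute zero: the product side's less the reactant side's. Over 2,071 computed steps of every class in which two molecules become two others (up to 23 non-hydrogen atoms), around a median of +1.2 kcal/mol, four in five of the corrections lie from -0.2 kcal/mol to +1.8 kcal/mol; where no class is known, add 1.2 kcal/mol to the electronic reaction energy and keep a margin of 1.4 kcal/mol. A step run backwards has the opposite correction, though, so that estimate holds only for steps like those counted. In this one class 42 steps are counted: median correction +1.2 kcal/mol, four fifths of them between +0.8 kcal/mol and +1.4 kcal/mol; this step's own correction lies at the upper end of that range. For a further step of the class: add 1.2 kcal/mol to its electronic reaction energy to obtain the one with zero-point energy; margin 0.4 kcal/mol, as far as that range reaches from the median; both margins are on the correction between the two kinds of energy, neither on the level's own error. Here the rule by the count of molecules yields -37.3 kcal/mol and the calculation -37.1 kcal/mol: a gap of 0.2 kcal/mol, inside that rule's margin of 1.4 kcal/mol. The class's rule on this step: -38.5 kcal/mol plus 1.2 kcal/mol gives -37.3 kcal/mol, 0.2 kcal/mol from the computed -37.1 kcal/mol, inside the class's margin of 0.4 kcal/mol; on this step neither rule is the closer.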